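Notes for later. First reaction as drawn: `[H]/[N:13]=[C:6](\N)[C:1]1(C)N[CH:7]1[CH2:11]N>>C[C:1](N/[CH:7]=[CH:11]/N)=[C:6](N)[NH2:13]`. Second reaction as drawn: `C=[N+:5](/C(O)=[C-:12]/C)[CH3:9]>>C=[N:5]C(O)=[C:12](C)[CH3:9]`.

Start with the first reaction and read the left side atom by atom. What goes in is one neutral molecule built on a three-membered ring: two ring carbons, C1 and C7, and one ring nitrogen that keeps its hydrogen. C1 has no hydrogen on it; it bears a methyl group and the carbon C6. C6 in turn carries an amino group and a double bond to N13, and N13 has one hydrogen of its own. C7 has one hydrogen and carries the side carbon C11. C11 is a methylene carbon with an amino group on it, and H11 is one of its two hydrogens. That makes five carbons and four nitrogens. Counting bonds to hydrogen off the drawing: one on N13, two on the amino group of C6, three on the methyl group, one on the ring nitrogen, one on C7, two on C11 and two on the amino group of C11, twelve in all.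

Now the right side. The three-membered ring is gone and the molecule is an open chain. The old ring nitrogen still has C1 and C7 as neighbours, and it is now the only link between them. C1-C7 breaks, and the ring opens there. H11 has moved from C11 to N13: C11-H11 breaks and N13-H11 forms. The other three changes are bonds that stay in place while their order shifts. C7-C11 rises to a double bond, with the amino group still on C11. C6-C1 rises to a double bond as well. C6-N13 drops to a single bond, leaving N13 as a second amino group on C6. Read round the loop, H11, N13, C6, C1, C7 and C11 make the ring of six reacting atoms at the transition state, with H11 passing between C11 and N13. Every other hydrogen stays on its atom, and the count of bonds to hydrogen on the right side is again twelve. New at the end are two carbon-carbon double bonds and the second amino group on C6; gone are the ring and the double bond to N13.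

The level is ωB97M-V/def2-TZVP on geometries from B3LYP-D3(BJ)/def2-SVP in the gas phase throughout; each barrier is counted from the minimum at the reactant end of the path. Zero-point and thermal terms come from a frequency calculation at B3LYP-D3(BJ)/def2-SVP, at 298.15 K. The first reaction's barrier in kcal/mol: electronic energy 46.0; with zero-point energy 41.2; enthalpy 41.3; free energy (harmonic, 1 atm) 41.1; free energy (low modes after Grimme, 1 M) 40.9.

Turn to the second reaction. What goes in is one open-chain molecule, neutral overall, with two formal charges on the drawing: a plus on N5 and a minus on C12. N5 has three neighbours: a methylene carbon joined to it by a double bond, the methyl carbon C9, and a carbon that bears a hydroxyl group. That hydroxyl-bearing carbon is joined by a double bond to C12, and C12 has a methyl group of its own and no hydrogen. Bonds to hydrogen, counted the same way: two on the methylene carbon, three on C9, one on the oxygen, three on the methyl group of C12, nine in all.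

On the right side C9 has changed its partner: C9-N5 breaks and C9-C12 forms, in the same step. N5 and C12 are both neighbours of the hydroxyl-bearing carbon, and C9 shifts from one of these neighbours to the other. Those two are the only bonds that change, and each joins two heavy atoms. The methylene double bond and the carbon-carbon double bond stand on both sides of the drawing. New at the end: C12 carries two methyl groups, N5 has two neighbours, and both formal charges have gone. The three hydrogens of C9 travel with it, and the hydroxyl group stays on its carbon.

For the second reaction, in kcal/mol: 46.5 in electronic energy, 43.6 with zero-point energy, 44.0 as an enthalpy, 43.0 as a free energy (harmonic, 1 atm), 43.1 as a free energy (low modes after Grimme, 1 M).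

Both drawings are isomerisations: every atom on the left turns up again on the right. Moving the standard state from 1 atm to 1 M leaves both free-energy barriers as they are: in each reaction one species goes in and one saddle point comes out. Apart from the standard state, the last step moves the first reaction's barrier by about -0.2 and the second's by about 0.0 kcal/mol: the low modes' treatment after Grimme.

Back to the structures for where the two are alike. Each is neutral overall on both sides, each ends as an open chain, and each product carries a carbon-carbon double bond. Now where they part. The first reaction starts from a ring and the second from an open chain. The first reaction carries four nitrogens; the second reaction carries one nitrogen and one oxygen. Formal charges appear only in the second reaction, and only on its left side. In the first reaction six bonds change, one forming, two breaking and three shifting in order; in the second reaction two bonds change, one forming and one breaking. The heavy atoms count nine in the first reaction and seven in the second.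

For the pairing itself: in the first reaction a hydrogen is among the atoms whose bonds form or break, in the second reaction none is; both start from one molecule and end as one; the two are paired because their electronic barriers lie within 5.0 kcal/mol, their heavy atoms within three, they share no molecule and are not of one class. The two barriers, within 1.0 kcal/mol of each other in electronic energy, lie 2.2 kcal/mol apart in free energy (low modes after Grimme, 1 M), the second reaction's the higher. Zero-point energy gives -1.9, the step to enthalpy -0.3, the step to free energy +0.8 and the last step -0.3 kcal/mol to the first reaction's barrier less the second's: in sum -1.7 kcal/mol, from -0.5 kcal/mol in electronic energy to -2.2 kcal/mol in free energy (low modes after Grimme, 1 M); a plus raises the first reaction's barrier against the second's. No other step moves the gap as far as zero-point energy does; in 74 of every 100 pairs of this kind (a hydrogen at the changing bonds in one reaction alone; both from one molecule to one) drawn as this one is, computed alike, in which one step leads at all, the same step leads; what zero-point energy gives, the step to free energy takes back in part. With zero-point energy the first reaction's barrier changes by -4.8 and the second reaction's by -2.9 kcal/mol: the lower step, by 1.9 kcal/mol, is the first reaction's.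

C11-H11 sits on C11, the carbon outside the three-membered ring that hangs off C7 and carries an amino group. Across both drawings, the first reaction has twelve modes above 2,500 cm-1 in the reactant and eleven at the saddle point; the second has nine and nine; in both the first count equals the number of bonds to hydrogen atoms; C11-H11, the one bond to hydrogen that breaks in the first reaction, stands beside one such mode that is missing at its saddle point; the second reaction has no bond to hydrogen that breaks and keeps every such mode. With the stretches of the bonds to hydrogen kept apart from everything else, of the two zero-point steps the modes above 2,500 cm-1 give -4.3 in the first reaction and +0.2 kcal/mol in the second, 4.5 kcal/mol apart, the lower in the first reaction; all other modes together give -0.5 in the first and -3.1 kcal/mol in the second. One drawing moves a hydrogen and the other moves a methyl group: in this pair, as in 79 of 100 of its kind, the lower zero-point step is that of the reaction with a hydrogen among the atoms whose bonds form or break; here every pair of the kind is counted, whichever step leads, and only the two zero-point steps are compared. In the first reaction one stretch of a bond to hydrogen, a mode above 2,500 cm-1, is there in the reactant and not at the saddle point: that of the bond that breaks; its zero-point energy comes off the barrier; the modes above 2,500 cm-1 put 4.5 kcal/mol between the two zero-point steps, and all other modes together take back 2.6 kcal/mol of it.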